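`CCC(=O)[C@H:1]([CH:9]=[CH2:6])[N+:7](C)(C)[O-:2]>>CCC(=O)/[CH:1]=[CH:9]\[CH2:6][O:2][N:7](C)C`

`COC(OC)[C@H:1]([CH:9]=[CH2:6])[N+:7](C)(C)[O-:2]>>COC(OC)/[CH:1]=[CH:9]\[CH2:6][O:2][N:7](C)C`

Each of the two reactions drawn here, read from left to right, is a [2,3]-Meisenheimer rearrangement of an allylic amine oxide.

The single change between the two structures is the group on C1: a propanoyl group in the propanoyl member, a dimethoxymethyl group in the dimethoxymethyl member. The propanoyl group joins C1 through a ketone carbonyl carbon that also bears an ethyl group. The dimethoxymethyl group joins C1 through a carbon that bears two methoxy groups and one hydrogen. The rest of each reactant is the same amine oxide: N7 carries a formal positive charge, two methyl groups and the formally negative O2, and its fourth bond goes to C1. C1 is a stereocentre that also holds one hydrogen and a vinyl group, in which C9 is the inner carbon and C6 the methylene end. In both reactions C6-O2 forms and C1-N7 breaks in the same step, while C6-C9 drops to a single bond and C9-C1 rises to a double bond. The varied group therefore sits directly on a reacting atom, C1, and keeps all of its own bonds. Each product is a neutral open chain in which a dimethylamino nitrogen, N7, is bonded to O2, O2 to the methylene C6, and C6 to the new alkene, which is drawn cis and bears the varied group on C1.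

Electronic energy and the gas phase apply to every barrier here; for either member a barrier is the height above the reactant at its lowest located minimum; no structure is optimised anew for either level: the geometries are those of B3LYP-D3(BJ)/def2-SVP; at 1.0 kcal/mol or less a gap counts as too close to call.

At B3LYP-D3(BJ)/def2-SVP the calculation gives 10.8 kcal/mol for the propanoyl member and 15.8 kcal/mol for the dimethoxymethyl member; the gap is 5.0 kcal/mol, and the lower barrier is the propanoyl member's.

The propanoyl member's barrier stands at 18.5 kcal/mol and the dimethoxymethyl member's at 26.9 kcal/mol at ωB97M-V/def2-TZVP; between the two lies a gap of 8.4 kcal/mol, the propanoyl member being the lower.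

Going from B3LYP-D3(BJ)/def2-SVP to ωB97M-V/def2-TZVP, the barrier of the propanoyl member moves by +7.7 kcal/mol, that of the dimethoxymethyl member by +11.1 kcal/mol; the gap between the two, counted as the dimethoxymethyl member's barrier less the propanoyl member's, changes from +5.0 kcal/mol to +8.4 kcal/mol, by 3.4 kcal/mol.

With 68 pairs of 48 reactions of this class counted, the same change of level moves a barrier by 11.1 kcal/mol in the median and a pair's gap by 1.0 kcal/mol, sizes without sign; eight of ten gaps move by 1.9 kcal/mol or less; counted over the 37 pairs whose gap is called at B3LYP-D3(BJ)/def2-SVP: the same order at ωB97M-V/def2-TZVP in 34, the other order in none, too close to call in 3; this pair is one of those counted.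

Should a further pair of this class come up, the gap at B3LYP-D3(BJ)/def2-SVP carries over to ωB97M-V/def2-TZVP as it is, within 1.9 kcal/mol in eight cases of ten; the barriers themselves move at least twice as far: 11.1 kcal/mol in the median against 1.0 kcal/mol; these numbers are on the change of level alone, not on how true either level is.

Here the gap moves by 3.4 kcal/mol, which is beyond the allowance of 1.9 kcal/mol; and the order stands: the lower barrier is the propanoyl member's at B3LYP-D3(BJ)/def2-SVP and at ωB97M-V/def2-TZVP.

How often such an estimate holds was counted on some computed cases of the class; for further cases it may hold less often.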